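The bonds to be made in `COC(=O)C[C:2]#[N+:6][S-:8].c1csc([CH:1]=[CH2:7])c1>>COC(=O)C[C:2]1=[N:6][S:8][C@@H:1](c2cccs2)[CH2:7]1` are C2-C7 and S8-C1. C2-N6, a triple bond as drawn in the reactant, becomes a double bond in the product, and C7-C1 drops to a single bond. Nothing breaks outright: every atom of both reactants ends up in the one product.

The partner `COC(=O)C[C:2]#[N+:6][S-:8]` ends in a chain of three atoms, C2, N6 and S8, with a formal positive charge on the nitrogen N6 and a formal negative charge on the sulfur S8. C2 carries a methylene group, and that methylene links it to the methyl ester. The ends of this chain, C2 and S8, are the two atoms that take up new bonds. The other partner, `[CH2:7]=[CH:1]c1cccs1`, is a thiophene with a vinyl group on the ring carbon next to the ring sulfur. Its two vinyl carbons receive those bonds: C1 bears the thiophene ring and one hydrogen, and C7 is the terminal methylene end.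

Two pairings are open to these four atoms, and the product as drawn shows which one this step takes: C2 joins the terminal C7, and S8 joins C1, the carbon with the thiophene ring. The product `COC(=O)C[C:2]1=[N:6][S:8][C@@H:1](c2cccs2)[CH2:7]1` holds a five-membered ring, running C2, N6, S8, C1, C7 and back to C2. In this ring C2 is double-bonded to N6 and still carries the methylene with the ester, S8 stands between N6 and C1, and C1 is a stereocentre. The formal charges of the reactant are gone. The thiophene ring and the ester group appear unchanged in the product. Both new bonds belong to this one step, and one saddle point stands between the complex of the two partners and the product. How high does that saddle point stand?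

Energies are electronic, at B3LYP-D3(BJ)/def2-SVP; the barrier is counted from the complex of the two partners; each number in a solvent rests on single points at the gas-phase geometries and is set against the gas phase; 0.5 kcal/mol or less counts as about the same. The calculation gives this step a barrier of 13.0 kcal/mol in the gas phase. Acetonitrile raises the barrier by 0.4 kcal/mol in the conductor-like model and raises it by 0.8 kcal/mol in SMD: the first counts as about the same as in the gas phase. Toluene raises the barrier by 0.2 kcal/mol in the conductor-like model and raises it by 0.8 kcal/mol in SMD: the first counts as about the same as in the gas phase. Acetonitrile and toluene leave the barrier about where the other does, 0.2 kcal/mol apart, both in the conductor-like model. Charges are IAO charges. The labelled atoms are C2, the carbon bearing the methylene with the ester, N6, the nitrogen, S8, the sulfur, C1, the vinyl carbon bearing the thiophene ring, and C7, the terminal vinyl carbon; at them C2-C7 and S8-C1 form, C2-N6 goes from triple to double and C7-C1 from double to single. At the transition state the labelled atoms bear about as much charge, signs aside, as at the reactant end of the path. In every 100 steps computed alike whose labelled atoms bear about as much charge, signs aside, at the transition state, acetonitrile in the conductor-like model lowers the barrier in 46, raises it in 18 and leaves it about the same in 36: this step belongs to the 36 with about the same barrier; in SMD acetonitrile raises this step's barrier.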